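`[H]/N=C(\N)[N:2](C)[O:9][CH2:5]C`

Two bonds carry this step: C5-N2 forms, and C5-O9 breaks. In the reactant `[H]/N=C(\N)[N:2](C)[O:9][CH2:5]C` the ethyl group hangs on oxygen O9, and O9 is itself bonded to N2, the nitrogen that also holds a methyl group and the amidine carbon. In the product `[H]/N=C(\N)[N+:2](C)([O-:9])[CH2:5]C` the methylene carbon C5 is bonded to N2, which now has four substituents and a formal positive charge, while O9 keeps only its bond to N2 and bears a formal negative charge.

What does that mean for the atoms involved? C5 passes from O9 to the neighbouring atom N2, and the bond between N2 and O9 is drawn single on both sides. A neutral molecule turns into one with separated formal charges.

How high is the saddle point for this shift of the ethyl group? An energy needs its convention stated beforehand: barriers are counted from the minimum at the reactant end of the path; unless something else is named they are given in electronic energy, in the gas phase, at B3LYP-D3(BJ)/def2-SVP. The saddle point and the minima on both sides were optimised at this level, and the search there yields a barrier in electronic energy above the minimum at the reactant end of the path at B3LYP-D3(BJ)/def2-SVP in the gas phase that comes to 68.9 kcal/mol.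

Where does the product end lie against the reactant end? For the charge-separated product the computed result is a reaction energy in electronic energy between the minima at the two ends of the path at B3LYP-D3(BJ)/def2-SVP in the gas phase that comes to 12.8 kcal/mol.

What happens to these numbers when other levels are applied as single points on the same set of geometries? The closest in name comes next, and it returns a barrier in electronic energy above the minimum at the reactant end of the path at B3LYP/def2-SVP//B3LYP-D3(BJ)/def2-SVP in the gas phase that comes to 69.7 kcal/mol. As for the size of the change, in electronic energy in the gas phase, the change from B3LYP-D3(BJ)/def2-SVP to B3LYP/def2-SVP//B3LYP-D3(BJ)/def2-SVP moves the barrier, counted from the minimum at the reactant end of the path, by 0.8 kcal/mol, which counts as about the same. For the two ends of the path this level has a reaction energy in electronic energy between the minima at the two ends of the path at B3LYP/def2-SVP//B3LYP-D3(BJ)/def2-SVP in the gas phase that comes to 14.9 kcal/mol.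

And with both a different functional and a different basis set? The remaining single points give a barrier in electronic energy above the minimum at the reactant end of the path at ωB97M-V/def2-TZVP//B3LYP-D3(BJ)/def2-SVP in the gas phase that comes to 69.0 kcal/mol, and beside it stands a reaction energy in electronic energy between the minima at the two ends of the path at ωB97M-V/def2-TZVP//B3LYP-D3(BJ)/def2-SVP in the gas phase that comes to 11.3 kcal/mol. Set against the geometry's own level, in electronic energy in the gas phase, the change from B3LYP-D3(BJ)/def2-SVP to ωB97M-V/def2-TZVP//B3LYP-D3(BJ)/def2-SVP moves the barrier, counted from the minimum at the reactant end of the path, by 0.1 kcal/mol, which counts as about the same.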